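`C[C:2](C)([CH2:4]O)[CH:8](O)[CH:1]=O`

C4-C1 has to be made, and C2-C4 and C8-C1 have to be broken, in `C[C:2](C)([CH2:4]O)[CH:8](O)[CH:1]=O>>C[C:2](C)=[CH:8]O.O=[CH:1][CH2:4]O`. A class means here the same pattern of bonds that form, break or change their order, between the same elements; its members are steps of two public data sets, computed anew.

What is the starting molecule? `C[C:2](C)([CH2:4]O)[CH:8](O)[CH:1]=O` is an open-chain aldehyde with two hydroxyl groups, and its main chain of four carbons runs C1, C8, C2, C4.

What sits on each of these four carbons? C1 is the aldehyde carbon: it carries one hydrogen, a double bond to oxygen and the single bond to C8. C8 carries one hydrogen and a hydroxyl group, and it is joined to both C1 and C2. C2 is a quaternary carbon with four carbon neighbours: two methyl groups, C8 and C4. C4 is a methylene carbon with a hydroxyl group of its own.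

Which bonds change? One bond forms and two break: C4-C1 is the new bond, while C2-C4 and C8-C1 are lost. C2-C8 is the fourth bond concerned, and it rises to a double bond. Every oxygen and every hydrogen keeps its carbon.

What is new in the products? The single molecule gives two molecules, and all three are open chains as drawn. `C[C:2](C)=[CH:8]O` is an enol: the new double bond joins C2, which now bears its two methyl groups, to C8, which bears its hydrogen and its hydroxyl group. `O=[CH:1][CH2:4]O` is hydroxyacetaldehyde: the aldehyde carbon C1 now bears C4 with its hydroxyl group.

What shape do the reacting atoms take on the way? At the saddle point, C1, C2, C4 and C8 form a ring of four atoms.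

Electronic energies in the gas phase, barriers from the minimum at the reactant end of the path; both levels on geometries from B3LYP-D3(BJ)/def2-SVP. At B3LYP/def2-SVP this step's barrier is 69.4 kcal/mol, at B3LYP-D3(BJ)/def2-SVP 69.0 kcal/mol: a move by -0.4 kcal/mol. Over 413 steps of the class, computed alike, that change has a median of -0.5 kcal/mol; its middle eight tenths run from -1.3 kcal/mol to +0.1 kcal/mol: this step lies inside that span. The class's median move, -0.5 kcal/mol, is small: what counts on a next step of this class computed alike is the allowance: the barrier at B3LYP/def2-SVP with the median added came within 0.8 kcal/mol of the barrier at B3LYP-D3(BJ)/def2-SVP in eight of ten or more of these steps. This step's own sum, 68.9 kcal/mol, misses its barrier at B3LYP-D3(BJ)/def2-SVP by 0.1 kcal/mol: within the allowance; without the median added the miss is 0.4 kcal/mol; this step is one of the 413 steps counted.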